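A: Two bonds change in `C1CC1C[N:2](CCC(F)(F)F)Cc1sc(Nc2c(cc(cc2Cl)Cl)Cl)nc1C(F)(F)F.[CH2:3]([Br:5])C=C>>C=C[CH2:3][N@@+:2](CCC(F)(F)F)(Cc1sc(Nc2c(Cl)cc(Cl)cc2Cl)nc1C(F)(F)F)CC1CC1.[Br-:5]`: N2-C3 forms and C3-Br5 breaks.

B: What sits on those atoms?

A: In the substrate N2 carries three carbon groups: a chain ending in the trifluoromethyl group, a cyclopropylmethyl group and a methylene linked to the thiazole ring. C3 is the methylene of the allyl bromide, bonded to Br5. In the product N2 carries four carbon groups and a positive formal charge, and Br5 stands alone as bromide. As drawn, the step is a displacement of halide from an alkyl halide by a tertiary amine.

B: Two neutral molecules on one side, two ions on the other. How high is the saddle point between them, and which number carries the name barrier? What kind of energy, and counted from where?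

A: For the first number, gas-phase electronic energy is meant, counted from the isolated molecules, save where noted. Coordinates and energies were taken from OrbMol v2 (a neural network potential). This step has a barrier of 24.3 kcal/mol above the separated molecules, in electronic energy. The path started from a single initial conformer.

B: That number holds no vibrations. What happens in free energy?

A: Free energy (298 K, 1 atm, Grimme's treatment of low modes) in place of electronic energy lifts the barrier from the separate molecules by 16.2 kcal/mol. The step then shows a barrier of 40.5 kcal/mol above the isolated molecules, in free energy.

B: What does the treatment of the low modes do?

A: After Grimme, each vibration's entropy lies between that of a harmonic oscillator and that of a free rotor, the softer the vibration the closer to the rotor, while zero-point energy and enthalpy stay harmonic.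

B: And the count? Is there a second place where it can begin?

A: On the reactant side the two molecules also form a single minimum. The calculation places the step at a barrier of 33.9 kcal/mol above the complex of the two partners, in electronic energy. From the partners' complex the electronic barrier is 9.6 kcal/mol higher than from the separate molecules.

B: And in free energy?

A: This step shows a barrier of 35.5 kcal/mol above the partners' complex, in free energy. The potential was fitted to ωB97M-V in def2-TZVPD.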